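`C[C:1](C)=[O+:2][O-:8].C1COC(C[OH:4])O1>>C[C:1](C)([O:2][OH:8])[O:4]CC1OCCO1`

`C[C:1](C)=[O+:2][O-:8].COC(C[OH:4])OC>>COC(C[O:4][C:1](C)(C)[O:2][OH:8])OC`

The pair shown is made of two reactions of a single class: each time, from left to right as drawn, an addition of the O-H bond of a single water or alcohol molecule across a carbonyl oxide, computed in the gas phase.

In the 1,3-dioxolan-2-yl member and the dimethoxymethyl member alike, the left-hand side holds the carbonyl oxide, in which C1 carries two methyl groups and is doubly bonded to O2; O2 bears the positive formal charge and is joined to the negatively charged O8. Beside it stands a primary alcohol with the hydroxyl bond O4-H4: `[OH:4]CC1OCCO1` in the 1,3-dioxolan-2-yl member, `COC(C[OH:4])OC` in the dimethoxymethyl member. The right-hand side of each is a single molecule, `C[C:1](C)([O:2][OH:8])[O:4]CC1OCCO1` and `COC(C[O:4][C:1](C)(C)[O:2][OH:8])OC` respectively, in which C1 carries O4 and a hydroperoxy chain running from O2 through O8 to H4. The new bonds are C1-O4 and O8-H4; O4-H4 breaks, and C1-O2 drops to a single bond. The one changed group is attached to the methylene carbon bonded to O4. In the 1,3-dioxolan-2-yl member it is a five-membered ring with two oxygens, attached through the carbon between them; in the dimethoxymethyl member it is an open-chain carbon bearing two methoxy groups. That attached carbon lies two bonds from O4 on both sides, and three bonds from C1 on the right-hand side.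

Lower means more negative or less positive, and a lower member is named only where the two differ by more than 1.0 kcal/mol; gas phase and electronic energy are common to the four reaction energies; one definition serves both members: right-hand side less left-hand side, taken between the separate, relaxed molecules of the two sides; the structures of reactants and products were optimised once, at B3LYP-D3(BJ)/def2-SVP, and both levels use them.

The 1,3-dioxolan-2-yl member's reaction energy at B3LYP-D3(BJ)/def2-SVP amounts to -47.7 kcal/mol, the dimethoxymethyl member's to -46.1 kcal/mol, so that the 1,3-dioxolan-2-yl member lies 1.6 kcal/mol lower.

Taken at ωB97M-V/def2-TZVP, the reaction energy is -46.3 kcal/mol in the 1,3-dioxolan-2-yl member's case and -45.0 kcal/mol in the dimethoxymethyl member's: a difference of 1.3 kcal/mol, and the 1,3-dioxolan-2-yl member lies lower.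

The difference, the dimethoxymethyl member's reaction energy less the 1,3-dioxolan-2-yl member's, is itself a reaction energy: that of a formal exchange, the dimethoxymethyl member's reaction run forwards and the 1,3-dioxolan-2-yl member's run backwards.

As the level changes, the 1,3-dioxolan-2-yl member's reaction energy shifts by +1.4 kcal/mol, the dimethoxymethyl member's by +1.1 kcal/mol; that takes the difference from +1.6 kcal/mol to +1.3 kcal/mol: a change of 0.3 kcal/mol.

The count for this class covers 156 pairs built from 119 reactions: this change of level shifts a reaction energy by 1.4 kcal/mol and the difference within a pair by 1.1 kcal/mol, median sizes; in eight pairs out of ten the difference changes by at most 1.8 kcal/mol; for the 99 pairs that can be ranked at B3LYP-D3(BJ)/def2-SVP, the ranking at ωB97M-V/def2-TZVP is the same in 85, reversed in 1 and too close to call in 13; this pair was itself counted for the class.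

For one more pair from the class, the difference at ωB97M-V/def2-TZVP can be put equal to the one at B3LYP-D3(BJ)/def2-SVP, a rule that is off by 1.8 kcal/mol or less eight times out of ten; in 85 of the 99 ranked pairs the lower member stays the same; single reaction energies are shifted more, but less than twice as much: 1.4 kcal/mol against 1.1 kcal/mol in the median; the counts compare one setting with the other and give no verdict on either level.

This pair: a change of 0.3 kcal/mol in the difference, within the 1.8 kcal/mol that covers eight pairs in ten; at B3LYP-D3(BJ)/def2-SVP as at ωB97M-V/def2-TZVP, the lower reaction energy belongs to the 1,3-dioxolan-2-yl member.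

How often such an estimate holds was counted on some computed cases of the class; for further cases it may hold less often.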